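In the bicyclic lactone of the reaction `COB(OC)[C:8]1=[CH:3][C@H:4]2[O:9][C:2](=O)[C@:1]1(Cl)[CH:7]=[CH:10]2>>O=[C:2]=[O:9].COB(OC)[c:8]1[c:1](Cl)[cH:7][cH:10][cH:4][cH:3]1`, the bridgehead carbon C1 carries a chlorine atom and is bonded to the carbonyl carbon C2. Its ring neighbour C8 carries the dimethoxyboryl group and a double bond to C3. The other bridgehead, C4, holds a hydrogen and the ring oxygen O9, and O9 closes the lactone bridge to C2. A second double bond, between C7 and C10, links the two bridgeheads. As drawn, C1-C2 and C4-O9 break. Carbon dioxide leaves from C2 and O9, and the carbons C8, C3, C4, C10, C7 and C1 remain as the ring of the chloroarene. The step drawn here, read from left to right, is a retro-Diels-Alder loss of carbon dioxide from the bicyclic adduct of a 2-pyrone and an alkyne.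

The forecaster reasoned that a leaving molecule as stable as carbon dioxide should help the barrier. The forecaster judged that the saddle point should already carry part of the new ring's character. The chlorine on C1 should lower the barrier somewhat through its lone pairs. The boron group on C8 should slightly assist the saddle point through conjugation with the forming ring. The forecaster concluded that the gain of the ring and of free carbon dioxide should make the reaction strongly downhill in electronic energy.

What follows is electronic energy at ωB97M-V/def2-TZVP on geometries from B3LYP-D3(BJ)/def2-SVP in the gas phase wherever nothing else is named, with each barrier counted from the reactant at its lowest located minimum. The calculation gives a 20.3 kcal/mol barrier in electronic energy above the reactant at its lowest located minimum at ωB97M-V/def2-TZVP//B3LYP-D3(BJ)/def2-SVP in the gas phase. On the height of this climb, the blind forecast of 26.0 kcal/mol for the barrier in electronic energy above the reactant at its lowest located minimum at ωB97M-V/def2-TZVP//B3LYP-D3(BJ)/def2-SVP in the gas phase was 5.7 kcal/mol too high.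

The same saddle point can be quoted in other kinds of energy. Zero-point energy yields an 18.4 kcal/mol barrier in electronic energy with zero-point energy above the reactant at its lowest located minimum at ωB97M-V/def2-TZVP//B3LYP-D3(BJ)/def2-SVP in the gas phase. Enthalpy brings an 18.7 kcal/mol barrier in enthalpy above the reactant at its lowest located minimum at ωB97M-V/def2-TZVP//B3LYP-D3(BJ)/def2-SVP in the gas phase. The molar standard state gives a 17.0 kcal/mol barrier in free energy (harmonic, 1 M) above the reactant at its lowest located minimum at ωB97M-V/def2-TZVP//B3LYP-D3(BJ)/def2-SVP in the gas phase. The treatment of low modes after Grimme gives each vibration an entropy between that of a harmonic oscillator and that of a free rotor, closer to the rotor the softer the vibration, while zero-point energy and enthalpy stay harmonic. That treatment yields a 17.8 kcal/mol barrier in free energy (low modes after Grimme, 1 M) above the reactant at its lowest located minimum at ωB97M-V/def2-TZVP//B3LYP-D3(BJ)/def2-SVP in the gas phase.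

The method can be varied as well. Keeping the structures of the saddle point and of the minima on both sides as B3LYP-D3(BJ)/def2-SVP gave them, the barrier in electronic energy above the reactant at its lowest located minimum in the gas phase is 15.5 kcal/mol at B3LYP-D3(BJ)/def2-SVP, 15.0 kcal/mol at B3LYP/6-31G(d), 17.6 kcal/mol at PBE0-D3(BJ)/def2-TZVP, 20.5 kcal/mol at ωB97X-D/def2-SVP and 20.3 kcal/mol at ωB97M-V/def2-TZVP. Going from the gas phase to a conductor-like polarizable continuum model of acetonitrile at B3LYP-D3(BJ)/def2-SVP, in electronic energy, lowers the barrier, counted from the reactant at its lowest located minimum, by 1.4 kcal/mol.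

The step ends in carbon dioxide and the ring. The path shows a reaction energy of -51.4 kcal/mol in electronic energy between the minima at the two ends of the path at ωB97M-V/def2-TZVP//B3LYP-D3(BJ)/def2-SVP in the gas phase. The two sides have a reaction energy of -45.5 kcal/mol in electronic energy between the separate, relaxed molecules of the two sides at ωB97M-V/def2-TZVP//B3LYP-D3(BJ)/def2-SVP in the gas phase. The blind forecast of -42.0 kcal/mol for the reaction energy in electronic energy between the separate, relaxed molecules of the two sides at ωB97M-V/def2-TZVP//B3LYP-D3(BJ)/def2-SVP in the gas phase was 3.5 kcal/mol too high.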